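How high is the barrier when this ring starts to move? Begin with the drawing: `CC(C)(C)OC(=O)N[C@H](C(=O)O)[CH2:1][CH:6]1[CH2:3][CH2:4][N:2]([CH2:7][CH2:8]1)[C:5](=O)[CH:9]=C`. The atoms of the moving part, C7-C8-C6-C3-C4-N2, run round the ring that holds N2, and the N2-C7 bond closes it. N2 carries an acryloyl group through C5. C6 carries, through C1, an amino acid side chain with a carbamate on its nitrogen and a carboxylic acid at its end. The step is a piperidine ring leaving its chair. In the chair, C1 on C6 is equatorial. Both geometries and energies come from a neural network potential, OrbMol v2.

The forecaster took the ring for a relative of cyclohexane and began from that parent's familiar cost of leaving the chair, both for the barrier and for the twist-boat, before adjusting for the groups present. N2 carried the acryloyl group through C5, which made it an amide nitrogen, held almost flat by its link to the carbonyl, with no axial or equatorial substituent to trade. That flatness, the forecaster reasoned, already set the ring partway towards the transition region, and the torsions about the bonds at N2 were softer than those between carbons, so the barrier ought to be trimmed a little. The amide plane was taken to stay intact, with C5 and C9 as spectators, though the crowding between the acyl group and the hydrogens on C4 and C7 might ease a little in the twist form. At C6 the side chain through C1 began equatorial and could sit pseudo-equatorial in a well-chosen twist-boat, which promised only a trifling penalty. Its carbamate and acid groups lay far from the moving atoms, and a new hydrogen bond to the amide oxygen seemed unlikely, as the frozen side chain could not easily reach it. The forecast therefore settled on a barrier a little under the parent's and a twist-boat standing about as far above the chair as the parent's does.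

Now the calculation. A chair lies at the start and a twist-boat at the end. The potential approximates ωB97M-V with def2-TZVPD. In the chair the sum of the three bond angles at N2 is about 355°, at the saddle point 360°, in the twist-boat about 360°. At the transition state the departure from flat about C5-N2 comes to about 5°. The total pucker of the ring reads 0.61 Å in the transition state, against 0.56 Å in the chair and 0.76 Å in the twist-boat. Barriers start from the starting form, in gas-phase electronic energy. The answer to the opening question is a 6.3 kcal/mol barrier. One initial conformer underlies the barrier. For the barrier the forecast came to 9.8 kcal/mol, 3.5 kcal/mol too high. The second minimum sits 3.6 kcal/mol above the first. For the end minus the start the forecast was 4.8 kcal/mol, 1.2 kcal/mol too high. The energy profile also holds a return barrier of 2.7 kcal/mol. This is the first leg of a ring inversion; the way on to the other chair was not computed.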